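A: Two bonds are at stake in `C[BH-:7](C)/[O+:8]=[CH:1]/Cc1ccccc1F>>C[B:7](C)[O:8][CH2:1]Cc1ccccc1F`: H7-C1 forms and B7-H7 breaks.

B: What else changes in the drawing?

A: On the left B7 bears a formal minus charge and O8 a formal plus charge; on the right both are neutral, and C1-O8 drops to a single bond. As drawn, from left to right, this step is a hydride shift from boron to carbon in the Lewis adduct of a borane and a carbonyl compound.

B: How high is the saddle point between those two ends? How much does that height depend on the kind of energy quoted, and on where the count starts?

A: We need a convention for that. Energies are given in electronic energy at ωB97M-V/def2-TZVP//B3LYP-D3(BJ)/def2-SVP in the gas phase, unless something else is named, and a barrier is counted from the reactant at its lowest located minimum. On that footing the calculation finds a barrier in electronic energy above the reactant at its lowest located minimum at ωB97M-V/def2-TZVP//B3LYP-D3(BJ)/def2-SVP in the gas phase that comes to 9.7 kcal/mol.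

B: Now bring in the vibrations, one kind of energy at a time. What comes with zero-point energy?

A: The saddle point then stands at a barrier in electronic energy with zero-point energy above the reactant at its lowest located minimum at ωB97M-V/def2-TZVP//B3LYP-D3(BJ)/def2-SVP in the gas phase that comes to 8.8 kcal/mol.

B: And as enthalpy?

A: Here the climb comes out as a barrier in enthalpy above the reactant at its lowest located minimum at ωB97M-V/def2-TZVP//B3LYP-D3(BJ)/def2-SVP in the gas phase that comes to 8.4 kcal/mol.

B: Free energy next, with every mode treated as harmonic.

A: That treatment gives a barrier in free energy (harmonic, 1 atm) above the reactant at its lowest located minimum at ωB97M-V/def2-TZVP//B3LYP-D3(BJ)/def2-SVP in the gas phase that comes to 10.0 kcal/mol.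

B: And once the low modes are handled separately?

A: The same saddle point carries a barrier in free energy (low modes after Grimme, 1 atm) above the reactant at its lowest located minimum at ωB97M-V/def2-TZVP//B3LYP-D3(BJ)/def2-SVP in the gas phase that comes to 9.4 kcal/mol.

B: That leaves the standard state. What is it, for a free energy?

A: It is the reference concentration at which a dissolved species is assigned its free energy, in place of a reference gas pressure.

B: What does the barrier look like on that basis?

A: With harmonic modes we have a barrier in free energy (harmonic, 1 M) above the reactant at its lowest located minimum at ωB97M-V/def2-TZVP//B3LYP-D3(BJ)/def2-SVP in the gas phase that comes to 10.0 kcal/mol. With the treatment after Grimme we have a barrier in free energy (low modes after Grimme, 1 M) above the reactant at its lowest located minimum at ωB97M-V/def2-TZVP//B3LYP-D3(BJ)/def2-SVP in the gas phase that comes to 9.4 kcal/mol.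

B: All of these start from the reactant at its lowest located minimum. Is there another place to start?

A: The minimum at the reactant end of the path is a starting point of its own. Counted from it, the calculation has a barrier in electronic energy above the minimum at the reactant end of the path at ωB97M-V/def2-TZVP//B3LYP-D3(BJ)/def2-SVP in the gas phase that comes to 9.6 kcal/mol.

B: And where does the step lead?

A: The step has a -49.1 kcal/mol reaction energy in electronic energy between the minima at the two ends of the path at B3LYP-D3(BJ)/def2-SVP in the gas phase. It also shows a -49.2 kcal/mol reaction energy in electronic energy between the minima at the two ends of the path at ωB97M-V/def2-TZVP//B3LYP-D3(BJ)/def2-SVP in the gas phase.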